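`C=C[N:8]=[N+:9]=[N-:1].FC(F)(F)C[C:5]#[CH:6]>>C=C[n:8]1[n:9][n:1][cH:6][c:5]1CC(F)(F)F`

`COC[N:8]=[N+:9]=[N-:1].FC(F)(F)C[C:5]#[CH:6]>>COC[n:8]1[n:9][n:1][cH:6][c:5]1CC(F)(F)F`

As drawn, from left to right, either reaction is a 1,3-dipolar cycloaddition of an azide to an alkyne.

The single change: the group on N8 is a vinyl group in the vinyl member and a methoxymethyl group in the methoxymethyl member. In the vinyl member, N8 is bonded straight to one carbon of a carbon-carbon double bond; in the methoxymethyl member, N8 is bonded to a methylene carbon that carries a methoxy group. Each of these two molecules is an organic azide, a chain of three nitrogens: N8 carries the group, N9 stands in the middle with the formal positive charge, and N1 stands at the end with the formal negative charge. The partner is the same terminal alkyne in both reactions: C6 bears the hydrogen, and C5 bears a methylene group that carries a trifluoromethyl group. Two bonds form, N8-C5 and N1-C6, and no bond breaks as drawn. The changed group sits directly on N8, an atom that takes on a new bond. Each product is a triazole, a five-membered ring. That ring runs through N8, N9, N1, C6 and C5; N8 keeps its vinyl or methoxymethyl group, and C5 keeps its methylene group with the trifluoromethyl group.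

All barriers here are electronic energies from one level, B3LYP-D3(BJ)/def2-SVP; gaps of 1.0 kcal/mol or less are left uncalled; either member's barrier starts from the separated molecules; the energies in both media rest on the geometries optimised in the gas phase.

For the vinyl member the barrier in the gas phase is 13.9 kcal/mol, for the methoxymethyl member it is 12.6 kcal/mol: the two lie 1.3 kcal/mol apart, and the methoxymethyl member has the lower barrier.

The vinyl member comes to a barrier of 14.8 kcal/mol in a conductor-like polarizable continuum model of toluene, the methoxymethyl member to one of 13.8 kcal/mol: 1.0 kcal/mol apart, and so too close to call.

From the gas phase to the conductor-like model of toluene the vinyl member's barrier moves by +0.9 kcal/mol and the methoxymethyl member's by +1.2 kcal/mol; the gap, the methoxymethyl member's barrier less the vinyl member's, goes from -1.3 kcal/mol to -1.0 kcal/mol: a move of 0.3 kcal/mol.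

Over 420 counted pairs, made of 327 reactions of this class, by size, the median move is 1.2 kcal/mol for a barrier and 0.2 kcal/mol for a gap, and eight gaps of ten move by 0.5 kcal/mol or less; 226 of the pairs have a gap that is called in the gas phase: in the conductor-like model of toluene the order is kept in 201 of these, turned round in none and too close to call in 25; this pair is among those counted.

If a further pair of this class is in question, carry the gap over from the gas phase to the conductor-like model of toluene unchanged and allow 0.5 kcal/mol, which covers eight cases of ten; against a gap's 0.2 kcal/mol, a barrier's own median move is 1.2 kcal/mol: twice as much or more; what is counted is what the change of medium does to a pair's gap, not the error of the continuum model.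

For this pair the gap's move is 0.3 kcal/mol: within the 0.5 kcal/mol that covers eight cases of ten; and the order that is called in the gas phase cannot be called in the conductor-like model of toluene.

How often such an estimate holds was counted on some computed cases of the class; for further cases it may hold less often.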